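The bonds to be made and broken, by their atom labels, stand in `C[C:6]1=[CH:5][C@H:7]2[C:1](=O)[O:11][C@:2]1(C(F)(F)F)[CH:3]=[CH:4]2>>O=[C:1]=[O:11].C[c:6]1[c:2](C(F)(F)F)[cH:3][cH:4][cH:7][cH:5]1`. As drawn, from left to right, this step is a retro-Diels-Alder loss of carbon dioxide from the bicyclic adduct of a 2-pyrone and an alkyne. C7-C1 and C2-O11 break; every pair of atoms bonded on the product side is already bonded in the reactant, so no bond forms between atoms that were apart. The reactant is one molecule with three two-atom bridges between C2 and C7: C3 and C4, C5 and C6, O11 and C1. C3 and C4 are joined by a double bond, as are C5 and C6. C2 carries the trifluoromethyl group and C7 one hydrogen. C6 carries a methyl group, and C3, C4 and C5 one hydrogen each. C1 is a carbonyl carbon, bonded to O11 and to a second oxygen. The product side holds two molecules. One is carbon dioxide, made up of C1, O11 and that second oxygen, and O11-C1 rises to a double bond. The other is a benzene ring of C2, C3, C4, C7, C5 and C6, with the methyl group on C6 and the trifluoromethyl group on neighbouring C2. Its six ring bonds are drawn alike: C4-C3 and C5-C6, double in the reactant, and C7-C4, C7-C5, C3-C2 and C2-C6, single in the reactant. Reaction energies are differences between the separate, relaxed molecules of the two sides; the energies are electronic, in the gas phase; both levels are run on one set of geometries, from B3LYP-D3(BJ)/def2-SVP. For this step the calculation gives a reaction energy of -55.1 kcal/mol at B3LYP/def2-SVP and of -49.1 kcal/mol at B3LYP-D3(BJ)/def2-SVP; the shift is +6.0 kcal/mol. Within the class, over 367 counted steps, the shift has its median at +5.7 kcal/mol; +5.4 kcal/mol to +6.4 kcal/mol holds eight of ten; among those counted, this step lies inside that span. On a further step of the class, the reaction energy at B3LYP-D3(BJ)/def2-SVP is estimated as the one at B3LYP/def2-SVP plus 5.7 kcal/mol; 0.7 kcal/mol is the margin (how far that span reaches from its median); the margin is on the shift between the two levels alone, not on how accurate either level is. Applied to this step, the rule turns -55.1 kcal/mol into -49.4 kcal/mol (plus 5.7 kcal/mol); the value computed at B3LYP-D3(BJ)/def2-SVP is -49.1 kcal/mol; the two values lie 0.3 kcal/mol apart, inside the margin.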